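The labelled reaction `FC(F)(F)C=[C:2]=[O:8].C[C:1](F)=[C:9]=O>>C[C@:1]1(F)/[C:2](=C/C(F)(F)F)[O:8][C:9]1=O` shows what has to be made and what has to be broken: C1-C2 and C9-O8 are the new bonds, and every atom of the two molecules stays in the single product. As drawn, from left to right, this step is a [2+2] cycloaddition of two ketenes to a 4-alkylidene beta-lactone (the diketene type).

One molecule, `FC(F)(F)C=[C:2]=[O:8]`, is a ketene. Its central carbon, C2, is doubly bonded to O8 on one side and on the other to a carbon that bears one hydrogen atom and a trifluoromethyl group. C2 and O8 carry no further substituent, and the trifluoromethyl group stands one carbon away from C2.

The other molecule, `C[C:1](F)=[C:9]=O`, is a ketene as well, but its substituents are of a different kind. Its terminal carbon, C1, bears a methyl group and a fluorine atom and has no hydrogen atom. C1 is doubly bonded to C9, the central carbon, and C9 is doubly bonded to an unlabelled oxygen atom.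

The new bond C1-C2 joins the terminal carbon of one ketene to the central carbon of the other. The new bond C9-O8 joins the central carbon of the methyl and fluorine ketene to the oxygen atom of the trifluoromethyl ketene. C1-C9 drops to a single bond. C2-O8 drops to a single bond. Neither of these two links is lost.

The product `C[C@@:1]1(F)[C:9](=O)[O:8]/[C:2]1=C\C(F)(F)F` has a four-membered ring of C1, C2, O8 and C9, with O8 as its one ring oxygen. C1 now bears four different groups and is drawn with a defined configuration, and the double bond that leaves the ring at C2 is drawn with a defined geometry.

In this class two molecules meet at the saddle point; level, geometries and harmonic frequencies: B3LYP-D3(BJ)/def2-SVP; ideal gases, 298.15 K, 1 atm each; barriers count from the separated molecules. Added here are the changes in zero-point energy and thermal enthalpy and the entropy term, which is minus the temperature times the change in entropy. This reaction's barrier: 8.7 kcal/mol in electronic energy, 22.1 kcal/mol in free energy; the correction is +13.4 kcal/mol. Two molecules become one unit at the saddle point, so free motion turns into vibration: the entropy term alone comes to +12.9 kcal/mol. 272 reactions counted for the class: a median correction of +14.0 kcal/mol, four in five between +13.1 kcal/mol and +14.9 kcal/mol; here it lies inside that range. For a further reaction of the class: its electronic barrier plus 14.0 kcal/mol, margin 0.9 kcal/mol: enough in at least four of five counted reactions. Here: 8.7 kcal/mol plus 14.0 kcal/mol makes 22.7 kcal/mol, against 22.1 kcal/mol computed: 0.6 kcal/mol apart, inside the margin.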